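Student: My notes quote several barriers for one and the same saddle point, so which number is the barrier of this step?

Tutor: Take the structures as drawn, `c1ccc([CH:8]=[N+:6]=[N-:3])cc1.c1coc([C:5]#[CH:7])n1>>c1ccc([C@H:8]2[N:6]=[N:3][C:5](c3ncco3)=[CH:7]2)cc1`. C8 carries a phenyl ring and one hydrogen, and it is bonded to N6, which is in turn bonded to the terminal N3. On the other partner, C5 carries a five-membered ring holding oxygen and nitrogen, while C7 is the alkyne end with one hydrogen. C8-C7 forms and N3-C5 forms, so the product holds a five-membered ring of C8, N6, N3, C5 and C7. C8-N6 drops to a single bond, and the triple bond C7-C5 becomes a double bond in the product.

The step drawn here, read from left to right, is a 1,3-dipolar cycloaddition of a diazo compound to an alkyne.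

Two questions are open. How high does the saddle point between these two ends stand, and what becomes of that height as the kind of energy changes?

One convention holds for what comes: energies are given in electronic energy at ωB97M-V/def2-TZVP//B3LYP-D3(BJ)/def2-SVP in the gas phase and a barrier is counted from the separated molecules, unless something else is named. On that footing the step faces a 13.9 kcal/mol barrier in electronic energy above the separated molecules at ωB97M-V/def2-TZVP//B3LYP-D3(BJ)/def2-SVP in the gas phase.

Every number from here on belongs to that same saddle point, so let us walk through the kinds of energy one at a time. Zero-point energy comes next, and the calculation arrives at a 14.6 kcal/mol barrier in electronic energy with zero-point energy above the separated molecules at ωB97M-V/def2-TZVP//B3LYP-D3(BJ)/def2-SVP in the gas phase. Set beside the bare value, the barrier, counted from the separated molecules, moves by 0.7 kcal/mol when electronic energy with zero-point energy takes the place of electronic energy at B3LYP-D3(BJ)/def2-SVP in the gas phase: the two values count as about the same. Enthalpy is the following rung, with a 14.4 kcal/mol barrier in enthalpy above the separated molecules at ωB97M-V/def2-TZVP//B3LYP-D3(BJ)/def2-SVP in the gas phase. Here too, the barrier, counted from the separated molecules, moves by 0.5 kcal/mol when enthalpy takes the place of electronic energy at B3LYP-D3(BJ)/def2-SVP in the gas phase: the two values count as about the same.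

The free energy of activation is the free-energy difference between the transition state and the separated reactants, the quantity that enters a rate constant. In the harmonic treatment the step faces a 26.2 kcal/mol barrier in free energy (harmonic, 1 atm) above the separated molecules at ωB97M-V/def2-TZVP//B3LYP-D3(BJ)/def2-SVP in the gas phase. Counted that way, the barrier, counted from the separated molecules, rises by 12.3 kcal/mol when free energy (harmonic, 1 atm) takes the place of electronic energy at B3LYP-D3(BJ)/def2-SVP in the gas phase.

The treatment of low modes is the next choice, and the computed step then has a 27.8 kcal/mol barrier in free energy (low modes after Grimme, 1 atm) above the separated molecules at ωB97M-V/def2-TZVP//B3LYP-D3(BJ)/def2-SVP in the gas phase. On this treatment, the barrier, counted from the separated molecules, rises by 13.9 kcal/mol when free energy (low modes after Grimme, 1 atm) takes the place of electronic energy at B3LYP-D3(BJ)/def2-SVP in the gas phase.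

The standard state comes at the end of the walk. With the harmonic treatment the step now has a 24.3 kcal/mol barrier in free energy (harmonic, 1 M) above the separated molecules at ωB97M-V/def2-TZVP//B3LYP-D3(BJ)/def2-SVP in the gas phase. With the low modes treated as above, it has a 25.9 kcal/mol barrier in free energy (low modes after Grimme, 1 M) above the separated molecules at ωB97M-V/def2-TZVP//B3LYP-D3(BJ)/def2-SVP in the gas phase.

Where does the step lead? The calculation reaches a reaction energy that comes to -45.2 kcal/mol in electronic energy between the minima at the two ends of the path at B3LYP-D3(BJ)/def2-SVP in the gas phase. The step closes with a reaction energy that comes to -51.4 kcal/mol in electronic energy between the minima at the two ends of the path at ωB97M-V/def2-TZVP//B3LYP-D3(BJ)/def2-SVP in the gas phase.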